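Look at the step as drawn: `Clc1cccc([C:9]2=[CH:3][CH2:6][S:5][CH:4]=[CH:2]2)c1>>Clc1cccc(/[C:9]([CH:3]=[CH2:6])=[CH:2]/[CH:4]=[S:5])c1`. What sits on the reacting atoms? C9 carries a chlorophenyl group, with the chlorine meta to that link, and the group stays on C9 on both sides of the arrow. C3 and C2 are the ring neighbours of C9, and each bears one hydrogen. S5 stands between C6, a methylene carbon, and C4, which bears one hydrogen. You can count six atoms in the ring of the reactant.

Which bonds differ between the two sides? S5-C6 breaks. S5-C4 rises to a double bond, C6-C3 rises to a double bond, and C9-C2 rises to a double bond. C3-C9 drops to a single bond, and C2-C4 drops to a single bond.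

The step drawn here, read from left to right, is a six-electron ring opening of a 2H-thiopyran, in which the bond from sulfur to the saturated ring carbon breaks, to an open-chain thiocarbonyl compound with a cis middle double bond.

Where do the structures for the energies come from? The saddle point and the minima on both sides were optimised at B3LYP-D3(BJ)/def2-SVP, and every other level you meet here is a single point on those geometries. That leaves you with three questions. What does going to each of those levels do to the barrier? How high is the barrier at each one? And what is the reaction energy at each?

Unless the sentence names something else, read every energy as electronic energy at B3LYP-D3(BJ)/def2-SVP in the gas phase and every barrier as measured from the reactant at its lowest located minimum.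

Take the dispersion term first. At B3LYP-D3(BJ)/def2-SVP, in electronic energy, the D3(BJ) dispersion term moves the barrier, counted from the reactant at its lowest located minimum, by 0.1 kcal/mol: the two values count as about the same. Now change the functional and keep the basis set: with B3LYP-D3(BJ)/def2-SVP as the reference, PBE0-D3(BJ)/def2-SVP//B3LYP-D3(BJ)/def2-SVP gives a barrier, counted from the reactant at its lowest located minimum, that is 4.5 kcal/mol higher, in electronic energy in the gas phase. Next, keep that functional and change the basis set: with B3LYP-D3(BJ)/def2-SVP as the reference, PBE0-D3(BJ)/def2-TZVP//B3LYP-D3(BJ)/def2-SVP gives a barrier, counted from the reactant at its lowest located minimum, that is 5.7 kcal/mol higher, in electronic energy in the gas phase. One level remains: with B3LYP-D3(BJ)/def2-SVP as the reference, M06-2X/def2-TZVP//B3LYP-D3(BJ)/def2-SVP gives a barrier, counted from the reactant at its lowest located minimum, that is 7.0 kcal/mol higher, in electronic energy in the gas phase.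

So how high is the barrier itself? Begin with the reference, where the calculation gives the step a 22.9 kcal/mol barrier in electronic energy above the reactant at its lowest located minimum at B3LYP-D3(BJ)/def2-SVP in the gas phase. With the dispersion term left off, the step has a 23.0 kcal/mol barrier in electronic energy above the reactant at its lowest located minimum at B3LYP/def2-SVP//B3LYP-D3(BJ)/def2-SVP in the gas phase. Next in line stands a 27.4 kcal/mol barrier in electronic energy above the reactant at its lowest located minimum at PBE0-D3(BJ)/def2-SVP//B3LYP-D3(BJ)/def2-SVP in the gas phase. Then you read a 28.6 kcal/mol barrier in electronic energy above the reactant at its lowest located minimum at PBE0-D3(BJ)/def2-TZVP//B3LYP-D3(BJ)/def2-SVP in the gas phase. The series closes on a 29.9 kcal/mol barrier in electronic energy above the reactant at its lowest located minimum at M06-2X/def2-TZVP//B3LYP-D3(BJ)/def2-SVP in the gas phase.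

Now the reaction energies, with the levels in the same order. The reference gives the step a 14.6 kcal/mol reaction energy in electronic energy between the reactant and the product, each at its lowest located minimum at B3LYP-D3(BJ)/def2-SVP in the gas phase. With the dispersion term left off, you find a 13.3 kcal/mol reaction energy in electronic energy between the reactant and the product, each at its lowest located minimum at B3LYP/def2-SVP//B3LYP-D3(BJ)/def2-SVP in the gas phase. Next in line stands a 19.8 kcal/mol reaction energy in electronic energy between the reactant and the product, each at its lowest located minimum at PBE0-D3(BJ)/def2-SVP//B3LYP-D3(BJ)/def2-SVP in the gas phase. Then comes a 20.1 kcal/mol reaction energy in electronic energy between the reactant and the product, each at its lowest located minimum at PBE0-D3(BJ)/def2-TZVP//B3LYP-D3(BJ)/def2-SVP in the gas phase. The series closes on an 18.5 kcal/mol reaction energy in electronic energy between the reactant and the product, each at its lowest located minimum at M06-2X/def2-TZVP//B3LYP-D3(BJ)/def2-SVP in the gas phase.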